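`C[SiH:5](C)[O:8]/[CH:7]=[CH:3]\[C:2](C(F)F)=[O:4]`

Start with the bond to be made, O4-Si5, and the bond to be broken, O8-Si5, in `C[SiH:5](C)[O:8]/[CH:7]=[CH:3]\[C:2](C(F)F)=[O:4]>>C[SiH:5](C)[O:4]/[C:2](C(F)F)=[CH:3]\[CH:7]=[O:8]`. As drawn, from left to right, this step is a 1,5-shift of a silyl group between the two oxygens of a silyl enol ether of a 1,3-dicarbonyl compound.

What do you have on the left? Read the molecule from the silicon. Si5 carries two methyl groups and one hydrogen, and its fourth bond goes to O8. O8 is bonded to C7, a carbon with one hydrogen of its own. C7 is joined by a double bond to C3, which also bears one hydrogen, and C3 is joined by a single bond to C2. C2 is a ketone carbon: it holds O4 in a double bond and carries a difluoromethyl group. You therefore begin with one oxygen bonded to silicon and one oxygen bonded to carbon alone.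

What has to change along the chain between the two oxygens? Look at the four bonds from O4 to O8, one at a time. O4-C2 drops to a single bond. C2-C3 rises to a double bond. C3-C7 drops to a single bond. C7-O8 rises to a double bond. Does anything change at the silicon beyond its oxygen partner? The two methyl groups and the hydrogen stay on Si5, and the difluoromethyl group stays on C2.

What is new in the product? Si5 now bears O4, C2 bears that silylated oxygen and the double bond to C3, and C7 is an aldehyde carbon holding O8.

On geometries from B3LYP-D3(BJ)/def2-SVP throughout: electronic energies in the gas phase, with barriers from the reactant at its lowest located minimum. 9.6 kcal/mol at B3LYP-D3(BJ)/def2-SVP, 9.9 kcal/mol at ωB97M-V/def2-TZVP: this step's barrier moves by +0.3 kcal/mol between the two. In its class, 49 steps computed alike, the same change comes to +0.1 kcal/mol in the median and to between -0.5 kcal/mol and +0.5 kcal/mol in eight of ten: this step lies inside that span. The class's median move, +0.1 kcal/mol, is small: what counts on a next step of this class computed alike is the allowance: the barrier at B3LYP-D3(BJ)/def2-SVP with the median added came within 0.6 kcal/mol of the barrier at ωB97M-V/def2-TZVP in eight of ten or more of these steps. This step's own sum, 9.7 kcal/mol, misses its barrier at ωB97M-V/def2-TZVP by 0.2 kcal/mol: within the allowance.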